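A: On the left of `C[Se@@:9]([CH2:5][C:6](c1ccccc1F)=[CH2:1])=[O:2]>>C[Se:9][O:2][CH2:1][C:6](c1ccccc1F)=[CH2:5]`, Se9 carries a methyl group and O2, and it is bonded to the methylene carbon C5. C5 is joined to C6, and C6 bears the fluorophenyl ring and the terminal methylene carbon C1.

B: So the ring stands on C6, the middle atom of the three-carbon chain, with its fluorine on the ring position next to that attachment. What does the right-hand side demand?

A: There O2 is bonded to C1, and Se9 keeps its methyl group. C1-O2 forms and C5-Se9 breaks. C6-C5 rises to a double bond, C1-C6 drops to a single bond, and Se9-O2 drops to a single bond. The step drawn here, read from left to right, is a [2,3]-sigmatropic rearrangement of an allylic sulfoxide or selenoxide (the Mislow-Evans type).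

B: What does the saddle point look like, and how long are the two bonds that matter?

A: The reacting atoms form a ring of five atoms at the transition state. The optimised structure has a single imaginary frequency of 288i cm-1, and its geometry shows 2.07 Å for C1-O2 and 2.46 Å for C5-Se9 at the transition state. For comparison, the path starts with C5-Se9 measuring 2.02 Å at the reactant end of the path and closes with C1-O2 measuring 1.42 Å at the product end of the path. Charges are IAO charges and bond orders are Wiberg bond orders in the IAO basis, at B3LYP-D3(BJ)/def2-SVP.

B: How far has each of the two bonds come?

A: The saddle point carries C1-O2 with a bond order of 0.36 at the transition state and C5-Se9 with a bond order of 0.44. C1-O2 stands at 35% of its change in bond order, and C5-Se9 stands at 46% of its change in bond order. The two forming and breaking bonds have made 40% of their change in bond order on average, and the calculation adds a synchronicity of 0.87 at the transition state.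

B: And the three remaining bonds of the ring?

A: Their values are C6-C5 with a bond order of 1.36 at the transition state, C1-C6 with a bond order of 1.46 and Se9-O2 with a bond order of 1.16.

B: Which way does charge move on Se9 and O2 on the way to the saddle point?

A: The calculation places Se9 with a charge of 1.11 e at the reactant end of the path beside Se9 with a charge of 0.78 e at the transition state. For oxygen the pair is O2 with a charge of -0.87 e at the reactant end of the path and O2 with a charge of -0.71 e at the transition state.

B: Where does this point lie between reactant and product, and is there any intermediate on the way?

A: The saddle point is central, and along the path the bonds change in one stage.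

B: How high is the climb?

A: What follows is electronic energy at B3LYP-D3(BJ)/def2-TZVP on geometries from B3LYP-D3(BJ)/def2-SVP in the gas phase wherever nothing else is named, with each barrier counted from the reactant at its lowest located minimum. The step then costs a barrier of 13.6 kcal/mol in electronic energy above the reactant at its lowest located minimum at B3LYP-D3(BJ)/def2-TZVP//B3LYP-D3(BJ)/def2-SVP in the gas phase.

B: And how does that height vary with the method?

A: With the saddle point and the minima on both sides kept as optimised at B3LYP-D3(BJ)/def2-SVP, the barrier in electronic energy above the reactant at its lowest located minimum in the gas phase comes to 11.2 kcal/mol at B3LYP-D3(BJ)/def2-SVP, 14.7 kcal/mol at M06-2X/6-31G(d), 13.4 kcal/mol at PBE0-D3(BJ)/def2-SVP, 15.7 kcal/mol at PBE0-D3(BJ)/def2-TZVP and 13.6 kcal/mol at B3LYP-D3(BJ)/def2-TZVP.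

B: Where does the step end?

A: The two sides are separated by a reaction energy in electronic energy between the separate, relaxed molecules of the two sides at B3LYP-D3(BJ)/def2-TZVP//B3LYP-D3(BJ)/def2-SVP in the gas phase that comes to -9.4 kcal/mol.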